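In `C[Si-:7](C)[S@H+:4]CCC1CCC1>>C[SiH:7](C)[S:4]CCC1CCC1` one bond has to be made, Si7-H4, and one has to be broken, S4-H4.

As drawn, from left to right, this step is a shift of a hydrogen from sulfur to silicon in the Lewis adduct of a silylene with a single thiol molecule, the second half of the insertion into the S-H bond, computed in the gas phase.

What sits at silicon in the reactant? Si7 bears two methyl groups and a bond to S4, three bonds in all, and carries a formal negative charge. No hydrogen stands on it.

What sits at sulfur? S4 carries the formal positive charge. It bears three groups, namely Si7, H4 and a carbon chain, and the labelled drawing marks a defined configuration at this atom.

What is the chain? Two methylene groups link S4 to a cyclobutyl ring of four carbons.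

Where does the hydrogen have to go? H4 stands on S4 in the reactant, and Si7, the atom that receives it, is the direct neighbour of S4.

What is new in the product? Si7 now bears the former H4 as its fourth bond and has no formal charge. S4 is left with two bonds, to Si7 and to the chain, and has no formal charge either.

Both barriers count from the reactant at its lowest located minimum, at B3LYP-D3(BJ)/def2-SVP, with geometries and harmonic frequencies of that level, as an ideal gas at 298.15 K and 1 atm; in this class one molecule passes through the saddle point. A free energy of activation holds more than the electronic barrier: the changes in zero-point energy and thermal enthalpy, and the entropy change times minus the temperature. This step shows 9.1 kcal/mol as electronic barrier and 7.6 kcal/mol in free energy, hence a correction of -1.5 kcal/mol. The median of the corrections over 141 counted steps of this class is -2.2 kcal/mol; between -2.8 kcal/mol and -1.7 kcal/mol lie four of five; the step told here lies over that range. With only the electronic barrier of a further step in hand: take off 2.2 kcal/mol, keep 0.6 kcal/mol as margin; at least four of five counted steps lay inside. For this step the median correction gives 6.9 kcal/mol, the computed barrier 7.6 kcal/mol: a gap of 0.7 kcal/mol, outside the margin.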